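`[CH:5]#[N+:1][S-:2].COC(=O)[C:3]#[C:4]c1ccccc1`

Notes to self, read straight off the drawing: C3 carries the methyl ester group, C4 carries the phenyl group, and C5 carries a single hydrogen and nothing else. S2 is bonded to N1 alone, so that end of the molecule has no substituent at all.

The whole change, for reference: `[CH:5]#[N+:1][S-:2].COC(=O)[C:3]#[C:4]c1ccccc1>>COC(=O)[c:3]1[s:2][n:1][cH:5][c:4]1-c1ccccc1`.

Partner one, `[CH:5]#[N+:1][S-:2]`, is a chain of three heavy atoms. C5 is triple-bonded to N1, and N1 is singly bonded to S2, with a formal plus charge on N1 and a formal minus charge on S2. Partner two, `COC(=O)[C:3]#[C:4]c1ccccc1`, is methyl phenylpropiolate, an alkyne whose two triple-bonded carbons are C3 and C4. The carbonyl carbon of the ester is attached to C3, and a ring carbon of the phenyl group is attached to C4.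

Now the reaction. The two ends of the chain add across the alkyne: C5-C4 forms and S2-C3 forms, in the same step. C5-N1 drops to a double bond as drawn, and C4-C3 drops to a double bond as drawn. Nothing breaks outright, and the link between sulfur and nitrogen stays in place.

The product is `COC(=O)[c:3]1[s:2][n:1][cH:5][c:4]1-c1ccccc1`, an isothiazole: a five-membered ring of one sulfur, one nitrogen and three carbons, with no formal charges left. Going round the ring from sulfur, the atoms are S2, N1, C5, C4, C3, and C3 closes back onto S2.

Where everything ends up: the ester stays on C3, the ring carbon next to S2. The phenyl group stays on C4, between C3 and C5. The hydrogen stays on C5, the ring carbon next to N1. So the ester and the phenyl group end up on neighbouring ring carbons, and both groups come through the reaction intact.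

For this reaction's class there is a card, counted over 39 reactions that we computed ourselves; as drawn, each is a 1,3-dipolar cycloaddition of a nitrile sulfide to an alkyne, and each has a path that joins its two ends; all of them pair a nitrile sulfide with an internal alkyne, and vary in the group on the nitrile sulfide's carbon and in the group on the beta carbon of the alkynoate. A barrier counts from the separated molecules; all energies are electronic, at ωB97M-V/def2-TZVP//B3LYP-D3(BJ)/def2-SVP in the gas phase. From 2.6 kcal/mol to 9.3 kcal/mol run the middle eight tenths of the card's barriers; the median of all is 5.6 kcal/mol. How far such an estimate carries, the members show: left out in turn and given the median of the others, they are missed by 2.5 kcal/mol on the mean; for 44% of them the estimate lies within two kcal/mol. This reaction's own estimate, made without it, is 5.5 kcal/mol. The calculation gives a barrier of 10.1 kcal/mol. That lies over the upper end of the span of the card's middle eight tenths. The estimate missed by 4.6 kcal/mol, too low; that is larger than the card's mean error of 2.5 kcal/mol. At the saddle point, C5-C4: between 2.30 Å and 2.51 Å in eight of ten of the card's reactions, 2.41 Å by the card's estimate, 2.45 Å in the calculation; S2-C3: between 2.61 Å and 2.88 Å in eight of ten of the card's reactions, 2.71 Å by the card's estimate, 2.62 Å in the calculation. By how far its bonds have changed, this is an early transition state.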